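Both paths start from the same two molecules, the azide `CS(=O)(=O)[N:6]=[N+:7]=[N-:9]` and the alkyne `C[C:4]#[C:8]CO`. In the azide the methylsulfonyl group is bonded to N6, N7 is the central nitrogen with the formal positive charge, and N9 is the terminal nitrogen with the formal negative charge. In the alkyne the triple bond joins C4, which carries a methyl group, to C8, which carries a hydroxymethyl group. The two ends of the azide, N6 and N9, each take one alkyne carbon and N7 stays between them, so a five-membered ring of three nitrogens and two carbons closes. On either route two new bonds form, the sulfonyl group remains on N6, and N6-N7, N7-N9 and C4-C8 stand in the finished ring as bonded pairs.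

The fork lies in the two ends of the alkyne, which carry different groups. Path 2 is drawn as `CS(=O)(=O)[N:6]=[N+:7]=[N-:9].C[C:4]#[C:8]CO>>CS(=O)(=O)[n:6]1[n:7][n:9][c:4](C)[c:8]1CO`. Here N6-C8 and N9-C4 form, and the product `C[c:4]1[n:9][n:7][n:6](S(C)(=O)=O)[c:8]1CO` has the hydroxymethyl group on the ring carbon bonded to N6, with the methyl group on the ring carbon bonded to N9. Path 1 is drawn as `CS(=O)(=O)[N:6]=[N+:7]=[N-:9].C[C:4]#[C:8]CO>>CS(=O)(=O)[n:6]1[n:7][n:9][c:8](CO)[c:4]1C`. Here the pairing is exchanged: N6-C4 and N9-C8 form, and the product `C[c:4]1[c:8](CO)[n:9][n:7][n:6]1S(C)(=O)=O` has the methyl group on the ring carbon bonded to N6, with the hydroxymethyl group on the ring carbon bonded to N9. The two products are isomers, differing in nothing but which substituent stands next to the sulfonyl-bearing nitrogen.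

Three questions are open at this stage. How far have the new bonds come at each transition state? How high is each barrier? And how do the two isomeric products compare in energy?

On each path the reacting atoms form a ring of five atoms at the transition state. Throughout, bond orders are Wiberg bond orders in the IAO basis, at B3LYP-D3(BJ)/def2-SVP. N6-C8 has covered 18% of the way to its product bond order at the transition state of path 2, and N9-C4 has covered 24% of the way to its product bond order. For the exchanged pairing, N6-C4 has covered 17% of the way to its product bond order at the transition state of path 1, and N9-C8 has covered 24% of the way to its product bond order. Set side by side, the two paths are about the same in the mean share of their change in bond order that the two forming bonds have made and the synchronicity, all at the transition state. As for where each saddle point stands along its route, the transition state is early in both paths.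

The energies come next. What follows is electronic energy at ωB97M-V/def2-TZVP on geometries from B3LYP-D3(BJ)/def2-SVP in the gas phase, with each barrier counted from the separated molecules, wherever nothing else is named. Taking the two transition states in the order in which the routes were drawn, from path 2 to path 1 the barrier in electronic energy above the separated molecules at ωB97M-V/def2-TZVP//B3LYP-D3(BJ)/def2-SVP in the gas phase goes up by 3.1 kcal/mol, from 15.3 kcal/mol to 18.4 kcal/mol. With both barriers in hand, path 2 is favoured over path 1, of the paths computed.

The two isomeric products can be set against each other as well: the reaction energy in electronic energy between the separate, relaxed molecules of the two sides at ωB97M-V/def2-TZVP//B3LYP-D3(BJ)/def2-SVP in the gas phase on path 1, -66.3 kcal/mol, is higher than that on path 2, -67.5 kcal/mol. One further pair of barriers completes the comparison, and the reader can set its gap beside the one given above: the barrier in electronic energy above the separated molecules at B3LYP-D3(BJ)/def2-SVP in the gas phase on path 1, 11.3 kcal/mol, is higher than that on path 2, 6.1 kcal/mol.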